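The bonds to be made and broken are read from the labelled reaction: `O=S(=O)(c1ccccc1)[CH:2]=[N+:8]=[N-:7].N#CC[C:9]#[CH:5]>>N#CC[C:9]1=[CH:5][C@@H:2](S(=O)(=O)c2ccccc2)[N:8]=[N:7]1`. As drawn, from left to right, this step is a 1,3-dipolar cycloaddition of a diazo compound to an alkyne. Two bonds form, C2-C5 and N7-C9, and none of the drawn bonds breaks. C2-N8 drops to a single bond, and C5-C9, a triple bond in the alkyne, drops to a double bond. The diazo compound offers a chain of three atoms: C2, N8 and N7. C2 carries one hydrogen and a phenylsulfonyl group, whose sulfur bears two oxygen atoms and the phenyl ring, and C2 is double-bonded to N8. N8 carries the formal positive charge and is double-bonded to the terminal N7, which carries the formal negative charge. The alkyne has a hydrogen on its terminal carbon C5. Its inner carbon C9 carries a methylene group, and that methylene group carries the cyano group, which stands outside the bonds that change. The drawing pairs the two partners in one sense: C2, the carbon with the sulfonyl group, is joined to C5, the carbon with the hydrogen, and N7 is joined to C9, the carbon with the methylene group. What is new in the product is a five-membered ring of three carbon atoms and two adjacent nitrogen atoms, closed by C2-C5 and N7-C9. N7 and N8 are now formally neutral. C2 now bears four different groups: hydrogen, the sulfonyl group, N8 and C5, and the drawing gives one configuration at this centre. Both barriers are electronic energies in the gas phase, counted from the separated molecules, on geometries from B3LYP-D3(BJ)/def2-SVP. Between M06-2X/def2-TZVP and ωB97M-V/def2-TZVP this step's barrier moves by -2.0 kcal/mol: from 17.2 kcal/mol to 15.2 kcal/mol. The class's own record, 226 steps computed alike: a median move of -1.9 kcal/mol, eight of ten from -2.4 kcal/mol to -1.4 kcal/mol: this step lies inside that span. For a next step of this class computed alike: add the class's median to the barrier at M06-2X/def2-TZVP and allow for 0.5 kcal/mol: so near the sum came to the barrier at ωB97M-V/def2-TZVP in eight of ten or more of these steps. On this step itself 17.2 kcal/mol with the median added gives 15.3 kcal/mol, 0.1 kcal/mol from the 15.2 kcal/mol at ωB97M-V/def2-TZVP: within that allowance.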